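Two bonds have to be made in `CO[C:9]([CH:5]=[CH2:1])=[CH2:8].CC(=O)[C:7]#[C:2]C(F)(F)F>>CO[C:9]1=[CH:5][CH2:1][C:2](C(F)(F)F)=[C:7](C(C)=O)[CH2:8]1`: C1-C2 and C8-C7. In the same step C1-C5 and C9-C8 drop to single bonds, C5-C9 rises to a double bond, and C2-C7 passes from the triple bond drawn in the alkyne to the double bond drawn in the ring. The methoxy group stays on C9, the trifluoromethyl group on C2 and the acetyl group on C7.

As drawn, from left to right, this step is a Diels-Alder reaction with an alkyne as the dienophile. Turning an acyl group about its bond to the alkyne carbon can give more than one saddle point, and only one of them is given here, so its barrier is not shown to be the lowest; in a check of twelve reactions of ester and ketone alkynes (b3lyp-d3bj with def2-svp, three starts each, one group turned) two or three were found, the next about as high as the lowest on ten.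

What has to be known next is where the structures come from, as every number below rests on them. The saddle point and the minima on both sides were optimised at B3LYP-D3(BJ)/def2-SVP, and at the saddle point the reacting atoms form a ring of six atoms. Every other level named here is a single point on those structures.

Three questions are open. How high is the barrier? What energy separates the two sides? And how far does each answer depend on the level attached to it?

What follows is electronic energy at B3LYP-D3(BJ)/def2-SVP in the gas phase, with each barrier counted from the separated molecules, wherever nothing else is named. The calculation gives a barrier that comes to 6.8 kcal/mol in electronic energy above the separated molecules at B3LYP-D3(BJ)/def2-SVP in the gas phase. Between reactants and product stands a reaction energy of -72.4 kcal/mol in electronic energy between the separate, relaxed molecules of the two sides at B3LYP-D3(BJ)/def2-SVP in the gas phase.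

A sceptic does not stop at one level. What does the step show at B3LYP/6-31G(d)? The same structures carry a barrier that comes to 15.7 kcal/mol in electronic energy above the separated molecules at B3LYP/6-31G(d)//B3LYP-D3(BJ)/def2-SVP in the gas phase. For the two sides there is a reaction energy of -63.2 kcal/mol in electronic energy between the separate, relaxed molecules of the two sides at B3LYP/6-31G(d)//B3LYP-D3(BJ)/def2-SVP in the gas phase. Set against B3LYP-D3(BJ)/def2-SVP, B3LYP/6-31G(d)//B3LYP-D3(BJ)/def2-SVP raises the barrier, counted from the separated molecules, by 8.9 kcal/mol; both barriers are in electronic energy in the gas phase.

And at M06-2X/6-311+G(d,p)? Here the step has a barrier that comes to 12.1 kcal/mol in electronic energy above the separated molecules at M06-2X/6-311+G(d,p)//B3LYP-D3(BJ)/def2-SVP in the gas phase. Its two sides are separated by a reaction energy of -70.9 kcal/mol in electronic energy between the separate, relaxed molecules of the two sides at M06-2X/6-311+G(d,p)//B3LYP-D3(BJ)/def2-SVP in the gas phase. Set against B3LYP-D3(BJ)/def2-SVP, M06-2X/6-311+G(d,p)//B3LYP-D3(BJ)/def2-SVP raises the barrier, counted from the separated molecules, by 5.3 kcal/mol; both barriers are in electronic energy in the gas phase.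

Two names remain. What does each of them say? The first brings a barrier that comes to 11.3 kcal/mol in electronic energy above the separated molecules at ωB97X-D/def2-SVP//B3LYP-D3(BJ)/def2-SVP in the gas phase. Beside it stands a reaction energy of -78.7 kcal/mol in electronic energy between the separate, relaxed molecules of the two sides at ωB97X-D/def2-SVP//B3LYP-D3(BJ)/def2-SVP in the gas phase. Set against B3LYP-D3(BJ)/def2-SVP, ωB97X-D/def2-SVP//B3LYP-D3(BJ)/def2-SVP raises the barrier, counted from the separated molecules, by 4.5 kcal/mol; both barriers are in electronic energy in the gas phase.

The second brings a barrier that comes to 15.6 kcal/mol in electronic energy above the separated molecules at ωB97X-D/def2-TZVP//B3LYP-D3(BJ)/def2-SVP in the gas phase. Beside that stands a reaction energy of -69.8 kcal/mol in electronic energy between the separate, relaxed molecules of the two sides at ωB97X-D/def2-TZVP//B3LYP-D3(BJ)/def2-SVP in the gas phase. Set against B3LYP-D3(BJ)/def2-SVP, ωB97X-D/def2-TZVP//B3LYP-D3(BJ)/def2-SVP raises the barrier, counted from the separated molecules, by 8.8 kcal/mol; both barriers are in electronic energy in the gas phase.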